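Which bonds change in `Fc1ccccc1[C:2]#[N+:5][S-:8].CC(C)(C)[C:9]#[CH:1]>>CC(C)(C)[c:9]1[c:2](-c2ccccc2F)[n:5][s:8][cH:1]1`, and how high is the barrier of this step?

Two bonds have to be made, C2-C9 and S8-C1, and none has to be broken outright. Bond order changes as well: C2-N5 and C9-C1 are drawn as triple bonds in the reactants and stand as ring bonds in the product.

Take the partners one at a time. The partner with the fluorine is a nitrile sulfide, a chain of three atoms: C2 carries the ortho-fluorophenyl group and is triply bonded to N5, N5 bears a formal positive charge, and S8 at the end of the chain bears a formal negative charge. The other partner is a terminal alkyne, with the tert-butyl group on C9 and the alkyne hydrogen on C1.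

The chain therefore offers two ends, C2 and S8, and the alkyne offers two ends, C9 and C1. Two pairings can be drawn from these four atoms, and the product as drawn carries the one that links C2 to C9 and S8 to C1. This places the tert-butyl group on the ring carbon next to the one bearing the aryl group, and leaves the hydrogen on C1, beside sulfur.

The product is a five-membered ring, an isothiazole. Its ring runs from C2 to N5, on to S8, on to C1, on to C9 and back to C2. N5 and S8 are bonded on both sides of the arrow, and the formal charges drawn on them are gone in the product. The aryl ring and the tert-butyl group appear unchanged on the right, and no hydrogen moves. Both new bonds belong to the same step, and the barrier asked about is that of its saddle point.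

Each number in a solvent rests on single points at the gas-phase geometries, in electronic energy at B3LYP-D3(BJ)/def2-SVP, and is set against the gas phase; the barrier is counted from the complex of the two partners; up to 0.5 kcal/mol counts as about the same. The calculation gives this step a barrier of 19.8 kcal/mol in the gas phase. In acetonitrile the conductor-like model raises the barrier by 1.6 kcal/mol and SMD raises it by 1.9 kcal/mol. In toluene the conductor-like model raises the barrier by 0.8 kcal/mol and SMD raises it by 1.2 kcal/mol. Acetonitrile leaves the barrier 0.8 kcal/mol above where toluene leaves it, both in the conductor-like model. By charge is meant the IAO charge. The labelled atoms are C2, N5 and S8 of the chain and C9 and C1 of the alkyne, and the bonds changing at them are C2-C9 and S8-C1, which form, and C2-N5 and C9-C1, which go from triple bonds to ring bonds. The labelled atoms bear about as much charge, whatever its sign, at the transition state as at the reactant end of the path. In every 100 steps computed alike whose labelled atoms bear about as much charge, signs aside, at the transition state, acetonitrile in the conductor-like model lowers the barrier in 46, raises it in 18 and leaves it about the same in 36: this step belongs to the 18 with the higher barrier; in SMD acetonitrile raises this step's barrier.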